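What happens to the barrier of this ring closure when the group on the end of the diene is a trimethylsiloxy group and when it is a tert-butyl group?

Begin with the drawing. Here is the trimethylsiloxy member: `C[Si](C)(C)O/[CH:7]=[CH:1]/[CH:2]=[CH2:8].N#C[C:4]#[C:5]C#N>>C[Si](C)(C)O[C@@H:7]1[CH:1]=[CH:2][CH2:8][C:4](C#N)=[C:5]1C#N`. The chain of C7, C1, C2 and C8 is the diene, and the oxygen of the trimethylsiloxy group is bonded directly to C7. The other member is `CC(C)(C)/[CH:7]=[CH:1]/[CH:2]=[CH2:8]`, where the central carbon of a tert-butyl group stands on that same C7. The partner in both is `N#C[C:4]#[C:5]C#N`, with one cyano group on C4 and one on C5. C8-C4 forms, C7-C5 forms, and the product has a ring of six carbons. The one change therefore sits on an atom that gains a bond.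

The forecaster judged the partner to be strongly electron-poor. It mistakenly expected the oxygen to send electron density to C7, the very carbon that must bond to C5, whereas such a donor enriches C1 and the far end of the diene, C8. The forecaster reasoned that a tert-butyl group on a forming bond would press against the cyano group on C5. It reasoned that the silicon would sit one atom further out and could rotate away. Both effects would point the same way, so the forecaster expected the trimethylsiloxy member to have the lower barrier. The forecaster also guessed a size for the gap.

Unless something else is named, barriers are counted from the separated molecules and given in electronic energy, in the gas phase, at ωB97M-V/def2-TZVP//B3LYP-D3(BJ)/def2-SVP. First the direction: the blind forecast that the trimethylsiloxy member would have the lower barrier holds: the barrier in electronic energy above the separated molecules at ωB97M-V/def2-TZVP//B3LYP-D3(BJ)/def2-SVP in the gas phase for the trimethylsiloxy member, 10.8 kcal/mol, is lower than that for the tert-butyl member, 16.6 kcal/mol. As for the size, the blind forecast of 5.0 kcal/mol for the gap by which the trimethylsiloxy member would lie below the other, both barriers taken in electronic energy above the separated molecules at ωB97M-V/def2-TZVP//B3LYP-D3(BJ)/def2-SVP in the gas phase, came out 0.8 kcal/mol too small, which counts as a hit. Going from the trimethylsiloxy member to the tert-butyl member, the barrier in electronic energy above the separated molecules at ωB97M-V/def2-TZVP//B3LYP-D3(BJ)/def2-SVP in the gas phase of the tert-butyl member lies 5.8 kcal/mol above that of the trimethylsiloxy member.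

Now the transition states, where the reacting atoms form a ring of six. The charges are IAO charges and the bond orders are of Wiberg's kind, in the IAO basis, at B3LYP-D3(BJ)/def2-SVP. The transition state is early in both members. The group stands on C7. The bond to ask about next is C7-C5, and C7-C5 at the transition state of the tert-butyl member, 2.60 Å, is shorter than that bond at the transition state of the trimethylsiloxy member, 2.64 Å. Inside the trimethylsiloxy member, C7-C5 at the transition state of the trimethylsiloxy member, 2.64 Å, is longer than C8-C4, 2.14 Å, and C8-C4 is further along than C7-C5 at the transition state of the trimethylsiloxy member. Inside the tert-butyl member, C7-C5 at the transition state of the tert-butyl member, 2.60 Å, is longer than C8-C4, 2.16 Å. The two members are about the same in the C8-C4 distance, the charge on C4 and the charge on C5, all at the transition state.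

What about C7 itself? There, the charge on C7 at the transition state of the tert-butyl member, -0.06 e, is more negative than that at the transition state of the trimethylsiloxy member, 0.15 e. At the opposite end of the diene, the optimised structures have a charge of -0.27 e on C8 at the transition state of the trimethylsiloxy member and a charge of -0.25 e on C8 at the transition state of the tert-butyl member.

And where does the step end? For the two products, the reaction energy in electronic energy between the separate, relaxed molecules of the two sides at ωB97M-V/def2-TZVP//B3LYP-D3(BJ)/def2-SVP in the gas phase for the trimethylsiloxy member, -67.5 kcal/mol, is higher than that for the tert-butyl member, -69.6 kcal/mol. One more pair of barriers remains to be seen. The barrier in electronic energy above the separated molecules at B3LYP-D3(BJ)/def2-SVP in the gas phase for the tert-butyl member, 11.2 kcal/mol, is higher than that for the trimethylsiloxy member, 3.3 kcal/mol.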